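`C[C@@:4]1(C2CC2)[CH:3]=[CH:9][CH2:8][S:5]1(=O)=O`

The bonds at issue are C4-S5 and C8-S5, in `C[C@@:4]1(C2CC2)[CH:3]=[CH:9][CH2:8][S:5]1(=O)=O>>C/[C:4](C1CC1)=[CH:3]\[CH:9]=[CH2:8].O=[S:5]=O`. As drawn, from left to right, this step is a cheletropic loss of sulfur dioxide from a 3-sulfolene to a diene. The reactant is a cyclic sulfone, a five-membered ring of one sulfur and four carbons. S5 carries two oxo oxygens and is bonded to C4 and to C8. C4 is a stereocentre: besides S5 and its ring neighbour C3, it bears a methyl group and a cyclopropyl group. C3 and C9 share the double bond of the ring, and C8 is a methylene carbon between C9 and S5. Two molecules stand on the product side. One is sulfur dioxide, S5 with its two oxygens and bonded to no carbon. The other is an open-chain diene on the four carbons C4, C3, C9 and C8. C4-S5 and C8-S5 are gone, and no new pair of atoms is bonded. C4-C3 rises to a double bond, C9-C8 rises to a double bond, and C3-C9 drops to a single bond. C4 is no longer a stereocentre; it ends the chain with its methyl and cyclopropyl groups, the methyl drawn cis to C9 across C4-C3. C8 is the methylene end of the diene. A reaction energy is the difference between the separate, relaxed molecules of the two sides; the comparison is of electronic energies in the gas phase; one set of geometries, optimised at B3LYP-D3(BJ)/def2-SVP, serves both levels. From M06-2X/def2-TZVP to ωB97M-V/def2-TZVP this step's reaction energy goes from 15.5 kcal/mol to 16.2 kcal/mol, a shift of +0.7 kcal/mol. Over 493 counted steps of this class, shifts run from +0.4 kcal/mol to +1.5 kcal/mol in eight cases of ten, with a median of +0.8 kcal/mol; this step, one of those counted, lies inside that span. For a further step in this class, add 0.8 kcal/mol to its reaction energy at M06-2X/def2-TZVP to estimate the one at ωB97M-V/def2-TZVP; 0.7 kcal/mol is the margin (how far that span reaches from its median); what the margin covers is the shift's spread among the counted steps, not the error of either level. This step by the rule: 15.5 kcal/mol plus 0.8 kcal/mol comes to 16.3 kcal/mol; the calculation at ωB97M-V/def2-TZVP has 16.2 kcal/mol, 0.1 kcal/mol away, inside the margin.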